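Read the two reactants as drawn. In `N[CH2:3][NH2:9]` the carbon C3 carries two amino nitrogens, one of them N9, and the hydrogen H3; N9 carries H9. In `[H]/N=[CH:1]/[NH:8]N` the carbon C1 is double-bonded to an imine nitrogen and single-bonded to N8, and N8 bears a further amino group. The products are `[H]/N=C\N`, `C=N` and `NN`.

Five bonds change as drawn. H9-C1 forms and H3-N8 forms. N9-H9 breaks, C3-H3 breaks and N8-C1 breaks. C3-N9 rises to a double bond. The six atoms C3, H3, N8, C1, H9 and N9 make up a ring at the transition state.

The forecaster reasoned that the two amino groups on C3 make H3 hydride-like and easy to give up. It reasoned that the new double bond between C3 and N9 would add to that push. The forecaster thought that H9 would be slow to reach C1, since C1 should only accept a proton well once N8 detaches. It therefore expected H3 to sit close to N8 at the transition state and H9 to be some distance from C1. On the cost, the forecaster argued that three bonds breaking at once with no catalyst should be expensive, and it expected the unforced ring and the good hydride donor to soften that.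

The saddle point and the energies are the RGD1 data set's: electronic energies at B3LYP-D3/TZVP in the gas phase, each side as the set optimised it, each molecule on its own. The set assigned the saddle point to this reaction with a trained classifier and reports no path followed from it at a DFT level. Bond orders (Wiberg, IAO basis) and IAO charges are ours, at B3LYP-D3(BJ)/def2-SVP on the set's geometries.

How long are the five bonds at the saddle point? The calculation gives lengths of 1.36 Å for H9-C1 and 1.18 Å for H3-N8 and 1.33 Å for N9-H9 and 1.59 Å for C3-H3 and 1.47 Å for N8-C1 at the transition state. On the carbon end of the ring: the forecast of 1.45 Å for H9-C1 is 0.09 Å longer than the calculated value and counts as a hit. On the nitrogen end: the forecast of 1.25 Å for H3-N8 is 0.07 Å longer than the calculated value and counts as a hit.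

How far has each bond come? For the two forming bonds, H9-C1 has made 48% of its change in bond order, and H3-N8 has made 61% of its change in bond order. On this pair: the blind forecast that H3-N8 would be further along than H9-C1 at the transition state has the numbers leaning in its favour: they put H3-N8 ahead, though not by enough on every measure for a firm call. For the breaking bonds to hydrogen, N9-H9 has made 51% of its change in bond order at the transition state, and C3-H3 has made 69% of its change in bond order. The bond that releases the hydrazine is another matter: N8-C1 has made 22% of its change in bond order, and the calculation gives an N8-C1 bond order of 0.92. Set against the hydrogen leaving C3, C3-H3 is further along than N8-C1 at the transition state. Over the whole ring, on average the several forming and breaking bonds stand at 50% of their change in bond order at the transition state, and the saddle point is central.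

How high is the saddle point? The calculation gives a barrier above the separate reactants that comes to 83.5 kcal/mol. On this energy: the blind forecast of 40.0 kcal/mol for the barrier lies 43.5 kcal/mol under the calculated value. For the two sides the calculation gives a reaction energy that comes to 20.1 kcal/mol. The way back has a 63.4 kcal/mol reverse barrier above the separate products.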